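How high is the barrier for swinging the benzene ring of this molecule past the fused core it hangs on? Let me start from the drawing: `c1(c2[n:3][c:5]([n:9](c2nc(C)n1)[CH:4](COC)COC)-[c:1]1[cH:6]ccc[c:8]1[Cl:7])N1CCN(CC)CC1`. No bond forms or breaks here, and start and end are drawn alike. Energies and coordinates stem from OrbMol v2 (a neural network potential). On paper the core is a six-membered ring fused to a five-membered ring, with nitrogens in both. The six-membered ring carries a methyl group and, at a carbon beside the fusion, a piperazine ring with an ethyl group on its far nitrogen. C5 sits in the five-membered ring, between N3 and N9, and each of those nitrogens also bonds to a carbon shared by both rings of the core. C1 belongs to the benzene ring, and the bond C1-C5 is the part that turns. The step is the passage of two linked aromatic rings through a common plane. Now for the neighbours of that bond. Around C1-C5, C6 bears a hydrogen, C8 bears a chlorine, N3 is bare and N9 bears a branched alkyl carbon. H4 sits on that branched carbon, along with a pair of methoxymethyl arms.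

The drawing leaves a few things open. Which atoms pass which when the rings go through the plane? How far does the twist swing? How tight do the passing contacts get, and does the bond C1-C5 stretch? Do the end forms differ in energy?

Taking the path in order now. Going through the plane brings C8 past N3 and C6 past N9. The twist about C1-C5 runs from about 75° in the first minimum to 6° at the saddle and to about 65° in the second minimum. At the transition state the torsion angle C8-C1-C5-N9 comes to 173°. Where C8 passes N3, the nearest approach is Cl7···N3 at 2.82 Å; where C6 passes N9, H6···H4 closes to 1.64 Å at the saddle. In the first minimum C1-C5 is 1.48 Å, at the saddle point 1.49 Å, in the second minimum 1.48 Å. The angle C8-C1-C5 stays at 122° throughout. That covers the shape at all the stationary points. A note on where the numbers come from. The potential was built to copy ωB97M-V in def2-TZVPD. On to the energies, then. Gas-phase electronic energy is meant, measured from the starting form. The passage takes a 13.7 kcal/mol barrier. The barrier belongs to one starting conformer. The end lies 1.4 kcal/mol above the start. The same profile gives a barrier of 12.3 kcal/mol for the way back. Only this passage was computed, not the one that brings C8 past N9.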